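A: On the page stands `CC(C)(C)[C@H:3]1[C:2](=O)[CH:9]=[C:6]1C(F)(F)F>>CC(C)(C)/[CH:3]=[C:6](/C(F)(F)F)[CH:9]=[C:2]=O`. The forecaster thought of the four-membered ring opening at C2-C3, the single bond between the carbonyl carbon and the saturated carbon.

B: What else can be read off the drawing?

A: The ring holds four carbons: C2 with its carbonyl oxygen, C3 with the tert-butyl group and one hydrogen, C6 with the trifluoromethyl group, and C9 with one hydrogen. As drawn, C2-C3 breaks, C6-C3 rises to a double bond, C2-C9 rises to a double bond and C9-C6 drops to a single bond.

B: And the name of the step?

A: As drawn, from left to right, this step is an electrocyclic ring opening of a cyclobutenone to a vinylketene.

B: What height did the forecaster reckon with, and on what grounds?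

A: The forecaster reasoned that the gain of the cumulated ketene should help drive the opening, which is probably mistaken, as the drive comes from relief of ring strain. It expected the tert-butyl group on C3 to rotate outward and pay no great price, but it mistook the direction: the drawn product has that group cis to C9, so it rotates inward. It thought the trifluoromethyl group on C6 should withdraw density from the diene part and have a limited effect on the barrier. Its figure for the barrier would rest on these points.

B: And the shape of the transition state?

A: The forecaster pictured C2-C3 stretched well beyond a single bond yet short of broken. It reasoned that the rotation of the end groups should be partway done. It concluded that the transition state would be central.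

B: So what does the calculation have for that bond?

A: The path starts with C2-C3 measuring 1.57 Å at the reactant end of the path, and next comes C2-C3 measuring 2.16 Å at the transition state. The forecast of 2.10 Å for C2-C3 came out 0.06 Å too short, which counts as a hit.

B: How far have the bonds travelled at that point?

A: Bond orders are Wiberg bond orders in the IAO basis and charges are IAO charges, at B3LYP-D3(BJ)/def2-SVP. The breaking bond shows a bond order of 0.40 for C2-C3 at the transition state, and C2-C3 has covered 60% of the way to its product bond order. The remaining three bonds show a bond order of 1.34 for C2-C9, a bond order of 1.34 for C6-C3 and a bond order of 1.39 for C9-C6. The blind forecast that the transition state would be central holds: this is a central transition state.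

B: What do the two carbons of the breaking bond carry?

A: The calculation has C2 with a charge of 0.38 e at the reactant end of the path and C2 with a charge of 0.40 e at the transition state. Its partner appears as C3 with a charge of -0.15 e at the reactant end of the path and C3 with a charge of -0.21 e at the transition state.

B: And the path as a whole?

A: The path has a single stage.

B: Now the energies. Where do the two sides stand?

A: Energies are given in electronic energy at ωB97M-V/def2-TZVP//B3LYP-D3(BJ)/def2-SVP in the gas phase, unless something else is named, and a barrier is counted from the reactant at its lowest located minimum. For the overall step, the calculation has a -0.3 kcal/mol reaction energy in electronic energy between the separate, relaxed molecules of the two sides at ωB97M-V/def2-TZVP//B3LYP-D3(BJ)/def2-SVP in the gas phase.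

B: And the climb to the transition state?

A: The opening requires a barrier of 33.2 kcal/mol in electronic energy above the reactant at its lowest located minimum at ωB97M-V/def2-TZVP//B3LYP-D3(BJ)/def2-SVP in the gas phase. The blind forecast of 29.0 kcal/mol for the barrier in electronic energy above the reactant at its lowest located minimum at ωB97M-V/def2-TZVP//B3LYP-D3(BJ)/def2-SVP in the gas phase came out 4.2 kcal/mol too low.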